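Start at the reactant end of the path, where the two partners stand apart in the drawing and no new bond joins them. I like to read the drawing ahead of any number. The step as drawn is `CC[N+:5](=[CH2:1])[O-:9].C/[CH:6]=[CH:2]/CO>>CC[N:5]1[CH2:1][C@@H:6](C)[C@H:2](CO)[O:9]1`. The step drawn here, read from left to right, is a 1,3-dipolar cycloaddition of a nitrone to an alkene.

Take the nitrone. N5 carries an ethyl group and the formal positive charge. C1 is a methylene end, joined to N5 by a double bond. O9 hangs on N5 by a single bond and carries the formal negative charge. Now the alkene. C6 carries a methyl group, C2 carries a hydroxymethyl group, and a double bond joins the two.

On the right of the arrow the five atoms N5, C1, C6, C2 and O9 make one ring. Two bonds form, C1-C6 and O9-C2, and each joins one end of the nitrone to one end of the alkene. C1-N5 drops to a single bond, and C6-C2 drops to a single bond. The two carbons of the old alkene each keep their group, the hydroxyl group on the side chain stays as it is, and the ethyl group stays on N5. The path followed here is the endo one, with the methyl group as the reference group.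

With that much read off the drawing, the numbers can start. Two conventions hold for everything below. Bond orders are Wiberg bond orders in the IAO basis and charges are IAO charges. Unless something else is named, barriers are counted from the complex of the two partners and given in electronic energy, in the gas phase, at B3LYP-D3(BJ)/def2-SVP.

Look at the two pairs of atoms that have to join, C1 with C6 and O9 with C2. 2% of the way along the stretch of the path in which the bonds change, the electronic energy at B3LYP-D3(BJ)/def2-SVP in the gas phase lies 7.0 kcal/mol above the complex of the two partners; C1-C6 measures 2.70 Å (bond order 0.06), O9-C2 measures 2.60 Å (0.05).

Where does the transition state lie? The transition state comes at 47% of the stretch of the path in which the bonds change.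

How high is that top? The calculation gives a 17.1 kcal/mol barrier at B3LYP-D3(BJ)/def2-SVP in the gas phase, in electronic energy, above the complex of the two partners. Beside it stands a 19.6 kcal/mol barrier at ωB97M-V/def2-TZVP//B3LYP-D3(BJ)/def2-SVP in the gas phase, in electronic energy, above the complex of the two partners.

Is this transition state early or late? Early or late is judged here by the bond orders: on average the two forming bonds have come 39% of their way at the transition state (early under 40%, late over 60%), which makes it early; the place on the way, in per cent of the stretch, is a second measure. The path has a single stage.

Go back to the two new bonds, C1-C6 and O9-C2, and read them once more. 51% of the way along the stretch of the path in which the bonds change, the electronic energy at B3LYP-D3(BJ)/def2-SVP in the gas phase lies 17.0 kcal/mol above the complex of the two partners; C1-C6 measures 2.05 Å (bond order 0.49), O9-C2 measures 2.16 Å (0.36). From the point at 51% of that stretch the energy has 36.0 kcal/mol yet to fall to the minimum at the product end of the path. The step has a reaction energy of -19.0 kcal/mol at B3LYP-D3(BJ)/def2-SVP in the gas phase, in electronic energy, between the minima at the two ends of the path.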